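`[CH:2]#[CH:7].COc1ccc([S:8][OH:9])cc1>>COc1ccc([S@:8]([CH:7]=[CH2:2])=[O:9])cc1`

`[CH:2]#[CH:7].C[S:8][OH:9]>>C[S@:8]([CH:7]=[CH2:2])=[O:9]`

The two reactions shown share their class: either one, taken from left to right as drawn, is a syn addition of a sulfenic acid to an alkyne over five centres, giving the vinyl sulfoxide.

In the 4-methoxyphenyl member and the methyl member alike, the left-hand side holds two molecules: the alkyne, with its carbons C2 and C7, and a sulfenic acid in which S8 carries O9 and O9 carries H9. The right-hand side of each is one molecule, a vinyl sulfoxide. It has two bonds that the left-hand side lacks, C2-H9 and C7-S8, and O9-H9 is gone. C2-C7, drawn triple on the left-hand side, is a double bond on the right-hand side, and the sulfur-oxygen bond, drawn single on the left-hand side, is double on the right-hand side. The one group that is changed is the substituent on S8: a methyl group in the methyl member, a 4-methoxyphenyl group in the 4-methoxyphenyl member. On each side of each reaction this group is bound directly to S8, an atom whose bonds change. On the right-hand side, S8 alone separates it from C7 and from O9. In the 4-methoxyphenyl member a ring carbon is bound to S8, and the methoxy group stands para to that carbon, further off from the atoms whose bonds change.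

A difference of 1.0 kcal/mol or less is too close to call; above that, the lower reaction energy is the more negative or less positive one; the level B3LYP-D3(BJ)/def2-SVP and electronic energy are common to the four reaction energies; reactants and products keep their gas-phase structures, and the solvent model is applied to these in a single-point calculation; both reaction energies are defined alike: the difference between the separate, relaxed molecules of the two sides, with the left-hand side subtracted.

Taken in the gas phase, the reaction energy is -27.4 kcal/mol in the 4-methoxyphenyl member's case and -27.7 kcal/mol in the methyl member's: a difference of 0.3 kcal/mol, too close to call.

For the reaction energy in a conductor-like polarizable continuum model of acetonitrile the calculation returns -25.9 kcal/mol for the 4-methoxyphenyl member and -27.0 kcal/mol for the methyl member, so that the methyl member lies 1.1 kcal/mol lower.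

The difference, the methyl member's reaction energy less the 4-methoxyphenyl member's, is itself a reaction energy: that of a formal exchange, the methyl member's reaction run forwards and the 4-methoxyphenyl member's run backwards.

Putting the conductor-like model of acetonitrile in place of the gas phase shifts the 4-methoxyphenyl member's reaction energy by +1.5 kcal/mol and the methyl member's by +0.7 kcal/mol; with its sign, the difference is -0.3 kcal/mol before and -1.1 kcal/mol after the change, 0.8 kcal/mol apart.

For 217 pairs from 172 reactions of the class, this change of medium shifts a reaction energy by 0.7 kcal/mol and the difference within a pair by 0.5 kcal/mol, median sizes; in eight pairs out of ten the difference changes by at most 0.9 kcal/mol; a lower member is named in the gas phase in 144 pairs; in the conductor-like model of acetonitrile that member stays lower in 133, gives way in none, and the call is too close in 11; this pair was itself counted.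

If the pair is a new one of this class, take the difference in the conductor-like model of acetonitrile to be its value in the gas phase: within 0.9 kcal/mol of that value eight times out of ten; of the 144 ranked pairs the ranking survives in 133; for a single reaction energy the median shift is 0.7 kcal/mol, above the difference's 0.5 kcal/mol yet under two times that; agreement between the two settings is counted; the accuracy of the continuum model is a separate matter.

In this pair the difference changes by 0.8 kcal/mol, within the rule's 0.9 kcal/mol; no ranking can be given in the gas phase; in the conductor-like model of acetonitrile the methyl member is the lower.

How often such an estimate holds was counted on some computed cases of the class; for further cases it may hold less often.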